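`C[N:8]=[C:5]=O.C[C:7](=O)[OH:3]`

Two bonds have to be made and one broken in this step: N8-C7 forms, C5-O3 forms, and C7-O3 breaks. The partners are methyl isocyanate, `C[N:8]=[C:5]=O`, and acetic acid, `C[C:7](=O)[OH:3]`. In the isocyanate N8 carries a methyl group and is doubly bonded to C5, which in turn is doubly bonded to oxygen. In the acid C7 is the carbonyl carbon and O3 the oxygen of the hydroxyl group. The product `C[N:8]([C:5](=O)[OH:3])[C:7](C)=O` has N8 bound to three carbon atoms: its methyl group, the acetyl carbon C7 and C5, which now bears the hydroxyl oxygen O3. In the drawn structures N8-C5 drops to a single bond. The hydroxyl group thus passes as a whole from C7 to C5, while the acetyl group passes to N8. The four atoms N8, C5, O3 and C7 are the ones that take part, and at the saddle point the reacting atoms form a ring of four atoms.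

The saddle point and the minima on both sides of it were optimised at B3LYP-D3(BJ)/def2-SVP in the gas phase; the other levels considered are single points on those structures. What remains open is a matter of numbers. How high is the barrier for this four-membered exchange at the level of the optimisation? What do the other levels give for it, and which way does each one move it?

A convention is needed for the energies: unless something else is named, an energy here is an electronic energy at B3LYP-D3(BJ)/def2-SVP in the gas phase, and a barrier is counted from the separated molecules. The calculation gives a barrier of 36.3 kcal/mol in electronic energy above the separated molecules at B3LYP-D3(BJ)/def2-SVP in the gas phase. With the dispersion term left out, the calculation gives a barrier of 41.0 kcal/mol in electronic energy above the separated molecules at B3LYP/def2-SVP//B3LYP-D3(BJ)/def2-SVP in the gas phase. The next level in the series yields a barrier of 41.4 kcal/mol in electronic energy above the separated molecules at M06-2X/def2-TZVP//B3LYP-D3(BJ)/def2-SVP in the gas phase. The remaining level yields a barrier of 38.5 kcal/mol in electronic energy above the separated molecules at ωB97M-V/def2-TZVP//B3LYP-D3(BJ)/def2-SVP in the gas phase.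

The shifts against the level of the optimisation can then be taken in the same order. For the dispersion correction, the calculation shows that at B3LYP-D3(BJ)/def2-SVP, in electronic energy, the D3(BJ) dispersion term lowers the barrier, counted from the separated molecules, by 4.7 kcal/mol. For the second comparison, going from B3LYP-D3(BJ)/def2-SVP to M06-2X/def2-TZVP//B3LYP-D3(BJ)/def2-SVP, in electronic energy in the gas phase, raises the barrier, counted from the separated molecules, by 5.1 kcal/mol. For the third, going from B3LYP-D3(BJ)/def2-SVP to ωB97M-V/def2-TZVP//B3LYP-D3(BJ)/def2-SVP, in electronic energy in the gas phase, raises the barrier, counted from the separated molecules, by 2.2 kcal/mol.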